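`O=[C:9]=[CH:6]F.O=[C:4]=[CH:7]C(F)(F)F`

A fluorine atom on C6 and a trifluoromethyl group on C7 are the substituents at the reacting atoms in `O=[C:9]=[CH:6]F.O=[C:4]=[CH:7]C(F)(F)F>>O=[C:9]1[C@H:6](F)[C:4](=O)[C@@H:7]1C(F)(F)F`. The step drawn here, read from left to right, is a [2+2] cycloaddition of two ketenes to a cyclobutane-1,3-dione. One molecule, `O=[C:9]=[CH:6]F`, is fluoroketene: C9 is its central ketene carbon, doubly bonded to an oxygen and to C6, and it carries nothing else. C6 is the terminal carbon, and it holds the fluorine and one hydrogen. The other molecule, `O=[C:4]=[CH:7]C(F)(F)F`, is trifluoromethylketene. Its central carbon is C4, doubly bonded to an oxygen and to C7, and the terminal carbon C7 holds one hydrogen and the trifluoromethyl group. The three fluorines of that group stand on a carbon that is itself no reacting atom. Each molecule brings one central carbon and one substituted terminal carbon to the step, and the pairing is crossed: the terminal carbon of each molecule binds to the central carbon of the other. C6-C4 forms, and C9-C7 forms. These are two new carbon-carbon bonds. C6-C9 drops to a single bond, and C7-C4 drops to a single bond. Both carbon-oxygen double bonds are drawn on each side of the arrow. The product, `O=[C:9]1[C@H:6](F)[C:4](=O)[C@@H:7]1C(F)(F)F`, has a new four-membered ring of carbon atoms, running C9, C6, C4, C7, with C9 and C4 as its two ketone carbons. C6 now bears fluorine and hydrogen, and C7 bears the trifluoromethyl group and hydrogen, each drawn as a stereocentre of defined configuration. Electronic energies in the gas phase, barriers from the separated molecules; both levels on geometries from B3LYP-D3(BJ)/def2-SVP. 14.1 kcal/mol at B3LYP/def2-SVP, 9.9 kcal/mol at B3LYP-D3(BJ)/def2-SVP: this step's barrier moves by -4.2 kcal/mol between the two. Of its class 99 steps are computed alike: for them that move has a median of -6.1 kcal/mol, and eight of ten lie between -8.0 kcal/mol and -4.8 kcal/mol: this step lies over the upper end of that span. The barrier at B3LYP/def2-SVP with the class's median added came within 1.9 kcal/mol of the barrier at B3LYP-D3(BJ)/def2-SVP in eight of ten or more of these steps: allow for as much on a next step of the class. For this step too the sum came within the allowance: 8.0 kcal/mol, 1.9 kcal/mol from its barrier at B3LYP-D3(BJ)/def2-SVP.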